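In `CC(C)(C)[C:8]1([C:4](=O)[N-:7][O:6][C:1](C)=O)CC1>>C[C:1](=O)[O-:6].CC(C)(C)[C:8]1([N:7]=[C:4]=O)CC1`, the formal negative charge stands on N7. This nitrogen is bonded to the carbonyl carbon C4 and to O6, and O6 carries the acetyl group through C1. C4 is attached to C8, a ring atom of the cyclopropane, and C8 also bears a tert-butyl group.

The step drawn here, read from left to right, is a Lossen rearrangement of an O-acyl hydroxamate anion to an isocyanate and a carboxylate ion.

Comparing the two sides of the drawing, one bond forms and two break: C8-N7 forms, C8-C4 breaks and N7-O6 breaks. C4-N7 rises to a double bond, and O6 departs with C1 as the carboxylate ion. So C8, with its ring and its tert-butyl group, exchanges C4 for N7 as its partner in the same step.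

Bond orders are Wiberg bond orders in the IAO basis and charges are IAO charges, at B3LYP-D3(BJ)/ma-def2-SVP (with p functions on hydrogen). Does the path pass through any intermediate stage? How long are the three bonds at the saddle point, and has the bond to O6 opened by the time C8 reaches N7?

The optimised saddle point has 2.02 Å for C8-N7 and 1.68 Å for C8-C4 and 2.15 Å for N7-O6 at the transition state. The starting anion has C8-C4 at 1.53 Å at the reactant end of the path and N7-O6 at 1.46 Å. Along the path the bonds change in one stage, and the saddle point is central. On average the three forming and breaking bonds stand at 45% of their change in bond order at the transition state. Counted in bond order, N7-O6 has covered 72% of the way to its product bond order. For the two bonds at C8, C8-C4 has covered 35% of the way to its product bond order, and C8-N7 has covered 30% of the way to its product bond order. As for the sequence, along the path N7-O6 changes before C8-N7, and along the path C8-C4 lags behind N7-O6.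

Which atom carries the negative charge as N7-O6 opens? For the departing oxygen, the calculation places a charge of -0.28 e on O6 at the reactant end of the path beside a charge of -0.59 e on O6 at the transition state. For the nitrogen, the corresponding pair is a charge of -0.39 e on N7 at the reactant end of the path and a charge of -0.29 e on N7 at the transition state.

How high is the climb to this saddle point, and where does the step end? The level is ωB97M-V/def2-TZVP//B3LYP-D3(BJ)/ma-def2-SVP (with p functions on hydrogen) in a conductor-like polarizable continuum model of water, the energies are given in electronic energy and a barrier is counted from the minimum at the reactant end of the path, unless something else is named; the geometries were optimised in that medium too. The calculation arrives at a 27.5 kcal/mol barrier at ωB97M-V/def2-TZVP//B3LYP-D3(BJ)/ma-def2-SVP (with p functions on hydrogen) in a conductor-like polarizable continuum model of water, in electronic energy, above the minimum at the reactant end of the path. The path closes with a reaction energy of -32.8 kcal/mol at ωB97M-V/def2-TZVP//B3LYP-D3(BJ)/ma-def2-SVP (with p functions on hydrogen) in a conductor-like polarizable continuum model of water, in electronic energy, between the minima at the two ends of the path.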